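The four-membered ring of `C[C@@H:5]1[C:1](=O)[CH:2]=[C:3]1c1cccnc1` holds the carbonyl carbon C1, which is bonded to C5. C5 carries a methyl group and a hydrogen. C2 bears a hydrogen and is doubly bonded to C3. C3 carries the pyridyl group and is bonded to C5.

What do the drawn structures say will change? Written in full, the step is `C[C@@H:5]1[C:1](=O)[CH:2]=[C:3]1c1cccnc1>>C/[CH:5]=[C:3](\c1cccnc1)[CH:2]=[C:1]=O`. C1-C5 breaks. C3-C5 rises to a double bond, C1-C2 rises to a double bond and C2-C3 drops to a single bond. The step drawn here, read from left to right, is an electrocyclic ring opening of a cyclobutenone to a vinylketene.

How high should the climb be? The forecaster reasoned that the barrier would be set by a contest between the relief of opening the four-membered ring and the loss of a full sigma bond plus the cost of a ketene. It expected the methyl group on C5 to weaken the breaking bond a little. The pyridyl group on C3 should conjugate with the new C3-C5 double bond and with the ketene. Part of that conjugation should already be present at the saddle point and should lower the barrier a little further.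

Where should the product lie? The forecaster reasoned that the relief of opening the ring would be roughly offset by the ketene and the lost sigma bond. Conjugation through the pyridyl and methyl groups should nudge the product down. It expected the product to stay above the cyclobutenone all the same.

What is the height of the barrier? Unless something else is named, an energy here is an electronic energy at ωB97M-V/def2-TZVP on geometries from B3LYP-D3(BJ)/def2-SVP in the gas phase, and a barrier is counted from the reactant at its lowest located minimum. On that footing the calculation gives a barrier in electronic energy above the reactant at its lowest located minimum at ωB97M-V/def2-TZVP//B3LYP-D3(BJ)/def2-SVP in the gas phase that comes to 27.8 kcal/mol. The blind forecast of 28.0 kcal/mol for the barrier in electronic energy above the reactant at its lowest located minimum at ωB97M-V/def2-TZVP//B3LYP-D3(BJ)/def2-SVP in the gas phase lies 0.2 kcal/mol over the calculated value and counts as a hit.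

What becomes of that figure in the other kinds of energy? With zero-point energy included, the climb comes out as a barrier in electronic energy with zero-point energy above the reactant at its lowest located minimum at ωB97M-V/def2-TZVP//B3LYP-D3(BJ)/def2-SVP in the gas phase that comes to 26.0 kcal/mol. Seen from the geometry's own level, going from electronic energy to electronic energy with zero-point energy at B3LYP-D3(BJ)/def2-SVP in the gas phase lowers the barrier, counted from the reactant at its lowest located minimum, by 1.8 kcal/mol.

The enthalpy of activation is the enthalpy of the saddle point minus that of the reactant. For this step the calculation has a barrier in enthalpy above the reactant at its lowest located minimum at ωB97M-V/def2-TZVP//B3LYP-D3(BJ)/def2-SVP in the gas phase that comes to 26.1 kcal/mol.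

Free energy comes next, with a barrier in free energy (harmonic, 1 atm) above the reactant at its lowest located minimum at ωB97M-V/def2-TZVP//B3LYP-D3(BJ)/def2-SVP in the gas phase that comes to 26.1 kcal/mol. Seen again from the geometry's own level, going from electronic energy to free energy (harmonic, 1 atm) at B3LYP-D3(BJ)/def2-SVP in the gas phase lowers the barrier, counted from the reactant at its lowest located minimum, by 1.7 kcal/mol. The Grimme treatment of the low modes brings a barrier in free energy (low modes after Grimme, 1 atm) above the reactant at its lowest located minimum at ωB97M-V/def2-TZVP//B3LYP-D3(BJ)/def2-SVP in the gas phase that comes to 26.0 kcal/mol. The other standard state brings a barrier in free energy (harmonic, 1 M) above the reactant at its lowest located minimum at ωB97M-V/def2-TZVP//B3LYP-D3(BJ)/def2-SVP in the gas phase that comes to 26.1 kcal/mol. With both changes in place, the step has a barrier in free energy (low modes after Grimme, 1 M) above the reactant at its lowest located minimum at ωB97M-V/def2-TZVP//B3LYP-D3(BJ)/def2-SVP in the gas phase that comes to 26.0 kcal/mol.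

What do other levels make of the same structures? Keeping the structures of the saddle point and of the minima on both sides as B3LYP-D3(BJ)/def2-SVP gave them, the barrier in electronic energy above the reactant at its lowest located minimum in the gas phase is 25.0 kcal/mol at B3LYP-D3(BJ)/def2-SVP, 25.9 kcal/mol at B3LYP/6-31G(d), 28.4 kcal/mol at M06-2X/6-31G(d), 28.5 kcal/mol at ωB97X-D/def2-TZVP and 27.8 kcal/mol at ωB97M-V/def2-TZVP. Each can be set against the geometry's own level. To begin with, going from B3LYP-D3(BJ)/def2-SVP to B3LYP/6-31G(d)//B3LYP-D3(BJ)/def2-SVP, in electronic energy in the gas phase, moves the barrier, counted from the reactant at its lowest located minimum, by 0.9 kcal/mol, which counts as about the same. Next, going from B3LYP-D3(BJ)/def2-SVP to M06-2X/6-31G(d)//B3LYP-D3(BJ)/def2-SVP, in electronic energy in the gas phase, raises the barrier, counted from the reactant at its lowest located minimum, by 3.4 kcal/mol. Then, going from B3LYP-D3(BJ)/def2-SVP to ωB97X-D/def2-TZVP//B3LYP-D3(BJ)/def2-SVP, in electronic energy in the gas phase, raises the barrier, counted from the reactant at its lowest located minimum, by 3.5 kcal/mol.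

Where does the step lead? The path ends at a reaction energy in electronic energy between the minima at the two ends of the path at ωB97M-V/def2-TZVP//B3LYP-D3(BJ)/def2-SVP in the gas phase that comes to 2.7 kcal/mol. The geometry's own level has a reaction energy in electronic energy between the minima at the two ends of the path at B3LYP-D3(BJ)/def2-SVP in the gas phase that comes to 1.7 kcal/mol. The calculation also holds a reaction energy in electronic energy between the separate, relaxed molecules of the two sides at ωB97M-V/def2-TZVP//B3LYP-D3(BJ)/def2-SVP in the gas phase that comes to 1.5 kcal/mol. The blind forecast of 3.0 kcal/mol for the reaction energy in electronic energy between the separate, relaxed molecules of the two sides at ωB97M-V/def2-TZVP//B3LYP-D3(BJ)/def2-SVP in the gas phase lies 1.5 kcal/mol over the calculated value and counts as a hit.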